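`C[c:10]1[n:2][n:5][cH:7][n:9][n:1]1.CS/[CH:4]=[CH:3]/C>>CS[C@@H:4]1[C@@:10]2(C)[N:2]=[N:5][C@H:7]([N:9]=[N:1]2)[C@H:3]1C`

`C[c:10]1[n:2][n:5][cH:7][n:9][n:1]1.C/[CH:4]=[CH:3]/C>>C[C@@:10]12[N:2]=[N:5][C@@H:7]([N:9]=[N:1]1)[C@@H:3](C)[C@@H:4]2C`

Taken from left to right as drawn, each of the two reactions is a Diels-Alder reaction of an azine with an alkene or allene.

Both reactions share the same azine on the left-hand side: a six-membered ring of C10, N2, N5, C7, N9 and N1, with a methyl group on C10 and a hydrogen on C7. Beside it stands an alkene, C4 doubly bonded to C3, with a methyl group on C3. The right-hand side of each is one bicyclic molecule, in which C10 and C7 are linked by three bridges of two atoms each: N2-N5, N1-N9 and C4-C3. Two bonds are new on that side, C10-C4 and C7-C3. C4-C3 drops to a single bond, and so do C10-N1, C10-N2, N5-C7 and N9-C7; N1-N9 and N2-N5 rise to double bonds. No link between two atoms is gone. The one changed group stands on C4: in the methylthio member a methylthio group, bonded through sulfur, in the methyl member a methyl group. On the left-hand side it sits on a carbon of the alkene double bond, and on the right-hand side on the same atom, now a ring carbon bonded to C10 and C3, so directly on an atom whose bonds change.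

Reactants and products keep their gas-phase structures, and the solvent model is applied to these in a single-point calculation; reaction energies are ranked with their signs, the more negative being the lower, and not ranked at 1.0 kcal/mol or less apart; either member's reaction energy is a difference between the separate, relaxed molecules of the two sides: right-hand side less left-hand side; the level B3LYP-D3(BJ)/def2-SVP and electronic energy are common to the four reaction energies. In the gas phase, -21.0 kcal/mol is computed as the reaction energy of the methylthio member, -21.5 kcal/mol as that of the methyl member, 0.5 kcal/mol from each other: no lower member is named. Taken in a conductor-like polarizable continuum model of toluene, the reaction energy is -20.0 kcal/mol in the methylthio member's case and -21.3 kcal/mol in the methyl member's, so that the methyl member lies 1.3 kcal/mol lower. On paper, the methyl member's reaction forwards and the methylthio member's backwards add up to an exchange, whose energy is the methyl member's reaction energy less the methylthio member's. Between the gas phase and the conductor-like model of toluene the shifts in reaction energy are +1.0 kcal/mol for the methylthio member, +0.2 kcal/mol for the methyl member; the difference between the two changes by 0.8 kcal/mol, from -0.5 kcal/mol to -1.3 kcal/mol. Within the class (319 counted pairs from 277 reactions), one reaction energy shifts by 0.9 kcal/mol and a pair's difference by 0.4 kcal/mol (median sizes); in eight pairs out of ten the difference changes by 0.7 kcal/mol at most; 233 pairs can be ranked in the gas phase, and in the conductor-like model of toluene the ranking is unchanged in 217, reversed in none and lost, as too close, in 16; this pair is one of the pairs counted for the class. On a further pair from this class, estimate the difference in the conductor-like model of toluene by the one in the gas phase; eight times out of ten the two lie within 0.7 kcal/mol; of the 233 ranked pairs the ranking survives in 217; a difference changes by 0.4 kcal/mol in the median, a reaction energy on its own shifts by 0.9 kcal/mol: at least twice as much; the counts compare one setting with the other and give no verdict on the continuum model. Carried over unchanged, this pair's difference would be off by 0.8 kcal/mol, outside the 0.7 kcal/mol allowed; the call is too close in the gas phase; in the conductor-like model of toluene the lower reaction energy belongs to the methyl member.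

How often such an estimate holds was counted on some computed cases of the class; for further cases it may hold less often.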